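In `C[CH3:4].[H]/[N:8]=[NH+:1]\[C-:3]=C>>C=[C:3]([NH:1][NH2:8])[CH2:4]C`, the reacting carbon C4 of ethane bears a methyl group and the hydrogen H4, and the reacting carbon C3 of the second molecule bears a methylene group through a double bond. A class here gathers steps in which the same bonds change; in this step a carbon-carbon bond forms, a hydrogen-nitrogen bond forms, a carbon-hydrogen bond breaks and a nitrogen-nitrogen double bond becomes a single bond; its fellow members are steps that start from two molecules, from a public data set, recomputed here. Membership goes by the changing bonds and by which of them share an atom, not by what else the molecules bear; the largest member has 9 non-hydrogen atoms. Ethane, `C[CH3:4]`, is a saturated hydrocarbon with two equivalent carbons, of which C4 is the one that reacts. Its partner, `[H]/[N:8]=[NH+:1]\[C-:3]=C`, is an open chain of four non-hydrogen atoms with a formal negative charge on C3 and a formal positive charge on the adjacent N1, which makes the molecule neutral overall. N1 bears one hydrogen and is joined to C3 and, by a double bond, to N8; N8 stands at the end of the chain and bears one hydrogen. The C4-H4 bond breaks and the N8-H4 bond forms, and in the same step the new C4-C3 bond forms and N1-N8 drops to a single bond. In the product, `C=[C:3]([CH2:4]C)[NH:1][NH2:8]`, C3 is uncharged and carries an ethyl group through C4, N1 is an uncharged nitrogen with one hydrogen, and N8 is an amino nitrogen with the former H4 as its second hydrogen. Barriers from the separated molecules, in electronic energy, in the gas phase, on geometries optimised at B3LYP-D3(BJ)/def2-SVP. 32.7 kcal/mol at B3LYP/def2-SVP, 27.7 kcal/mol at B3LYP-D3(BJ)/def2-SVP: this step's barrier moves by -5.0 kcal/mol between the two. That move has a median of -5.6 kcal/mol in its class (44 steps computed alike) and runs from -6.8 kcal/mol to -4.4 kcal/mol in eight of ten: this step lies inside that span. The rule to carry over to a next step of this class computed alike: barrier at B3LYP/def2-SVP plus the class's median gives the barrier at B3LYP-D3(BJ)/def2-SVP, within 1.2 kcal/mol for eight of ten or more of the steps counted. If nothing is added, this step's barrier at B3LYP/def2-SVP is 5.0 kcal/mol off the one at B3LYP-D3(BJ)/def2-SVP; with the median added the sum reads 27.1 kcal/mol and misses by 0.6 kcal/mol: within the allowance. This step is itself among the 44 steps counted.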